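Student: How high is the barrier when these two molecules close a ring, and what does the transition state look like?

Tutor: Let us begin with the structures alone. The forecaster thought of a cycloaddition in which the four-carbon chain closes onto the chlorinated double bond of the ring ketone. It reasoned that two carbonyl groups and a chlorine should leave that double bond hungry for electrons, and that the methyl group should make the chain a willing giver. The forecaster expected this pairing to keep the barrier down. It reasoned further that the unsubstituted end of the chain should be the better nucleophile and should meet an unsubstituted carbon. The forecaster therefore expected that contact to be the closer of the two at the saddle point. The other contact would join a methyl-bearing carbon to a carbon that would become quaternary, and the forecaster expected it to stay long. Since the forecaster judged that much energy would be released and that the new bonds would still be long, it expected a saddle point close to the starting side.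

Now the names and the bookkeeping. In what comes next, partner A is `[CH2:7]=[CH:3]/[CH:9]=[CH:2]/C`, which bears C2, C3, C7 and C9, and partner B is `O=C1C=CC(=O)[C:6](Cl)=[CH:8]1`, which bears C6 and C8. The labelled reaction is `C/[CH:2]=[CH:9]/[CH:3]=[CH2:7].O=C1C=CC(=O)[CH:8]=[C:6]1Cl>>C[C@H:2]1[CH:9]=[CH:3][CH2:7][C@@H:8]2C(=O)C=CC(=O)[C@:6]12Cl`. As drawn, C7-C8 forms and C2-C6 forms, while C3-C9 rises to a double bond and C2-C9, C3-C7 and C6-C8 drop to single bonds. The reacting atoms make a ring of six atoms at the saddle point, and the approach is exo.

We start with geometry. The optimised saddle point has C7-C8 at 1.98 Å at the transition state. On that distance, the forecast of 2.12 Å for C7-C8 came out 0.14 Å too long, which counts as a hit. The second contact appears as C2-C6 at 2.68 Å. The forecast of 2.60 Å for C2-C6 came out 0.08 Å too short, which counts as a hit. At the far end, the ring holds C7-C8 at 1.53 Å at the product end of the path and C2-C6 at 1.56 Å.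

Before any energy, a convention: unless something else is named, an energy here is an electronic energy at M06-2X/def2-TZVP on geometries from B3LYP-D3(BJ)/def2-SVP in the gas phase, and a barrier is counted from the separated molecules. Splitting the climb into the parts of the two partners, the 19.8 kcal/mol of electronic energy to distort partner A, the 12.8 kcal/mol of electronic energy to distort partner B and the electronic interaction energy of -25.6 kcal/mol between them add up to the barrier of 7.0 kcal/mol in electronic energy above the separated molecules at B3LYP-D3(BJ)/def2-SVP in the gas phase. With the chosen functional, the calculation finds a barrier of 14.4 kcal/mol in electronic energy above the separated molecules at M06-2X/def2-TZVP//B3LYP-D3(BJ)/def2-SVP in the gas phase. As for the height of the climb, the blind forecast of 14.0 kcal/mol for the barrier in electronic energy above the separated molecules at M06-2X/def2-TZVP//B3LYP-D3(BJ)/def2-SVP in the gas phase came out 0.4 kcal/mol too low, which counts as a hit. The ring closure ends with a reaction energy of -39.8 kcal/mol in electronic energy between the separate, relaxed molecules of the two sides at M06-2X/def2-TZVP//B3LYP-D3(BJ)/def2-SVP in the gas phase.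

What remains is where the saddle point sits on the way. One more definition is needed: by bond order is meant the Wiberg bond order in the IAO basis, by charge the IAO charge, at B3LYP-D3(BJ)/def2-SVP. For the pair of new bonds, C7-C8 has covered 51% of the way to its product bond order at the transition state, and C2-C6 has covered 20% of the way to its product bond order. Over the pair, the two forming bonds have made 35% of their change in bond order on average. Regarding the position along the path, the blind forecast that the transition state would be early holds: this is an early transition state.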